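Which bonds have to be made and broken in `Br[c:3]1[cH:1][cH:2]o[cH:8]1.c1ccc(/[CH:9]=[N:4]/c2ncco2)cc1>>Br[C:3]1=[CH:1][C@@H:2]2O[C@H:8]1[C@@H:9](c1ccccc1)[N:4]2c1ncco1`? C8-C9 and C2-N4 are the two new bonds, and as drawn no bond breaks. C9-N4 drops to a single bond, as do C8-C3 and C1-C2, and C3-C1 rises to a double bond. The bromine stays on C3, the phenyl group on C9 and the five-membered ring on N4, and the ring oxygen stays bonded to C2 and C8. The step drawn here, read from left to right, is a hetero-Diels-Alder reaction of a diene with a heterodienophile.

At which level was the saddle point of this step found, and what shape does it have? The saddle point and the minima on both sides were optimised at B3LYP-D3(BJ)/def2-SVP in the gas phase, and every other level that comes up is a single point on those geometries. At the saddle point the reacting atoms form a ring of six atoms, and the transition state is exo.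

How high is that saddle point, and where does the product stand against the reactants? Unless something else is named, an energy here is an electronic energy at B3LYP-D3(BJ)/def2-SVP in the gas phase and a barrier is counted from the separated molecules. The calculation finds an 18.7 kcal/mol barrier at B3LYP-D3(BJ)/def2-SVP in the gas phase, in electronic energy, above the separated molecules. For the whole step it gives a reaction energy of -0.8 kcal/mol at B3LYP-D3(BJ)/def2-SVP in the gas phase, in electronic energy, between the separate, relaxed molecules of the two sides.

What does B3LYP/6-31G(d) make of the same saddle point? On those geometries it yields a 30.2 kcal/mol barrier at B3LYP/6-31G(d)//B3LYP-D3(BJ)/def2-SVP in the gas phase, in electronic energy, above the separated molecules. Its value for the whole step is a reaction energy of 9.5 kcal/mol at B3LYP/6-31G(d)//B3LYP-D3(BJ)/def2-SVP in the gas phase, in electronic energy, between the separate, relaxed molecules of the two sides. Set against B3LYP-D3(BJ)/def2-SVP, B3LYP/6-31G(d)//B3LYP-D3(BJ)/def2-SVP raises the barrier, counted from the separated molecules, by 11.5 kcal/mol; both barriers are in electronic energy in the gas phase.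

And what does M06-2X/6-31G(d) give for these structures? On those geometries it comes to a 19.3 kcal/mol barrier at M06-2X/6-31G(d)//B3LYP-D3(BJ)/def2-SVP in the gas phase, in electronic energy, above the separated molecules. The whole step stands at a reaction energy of -5.9 kcal/mol at M06-2X/6-31G(d)//B3LYP-D3(BJ)/def2-SVP in the gas phase, in electronic energy, between the separate, relaxed molecules of the two sides. Set against B3LYP-D3(BJ)/def2-SVP, M06-2X/6-31G(d)//B3LYP-D3(BJ)/def2-SVP moves the barrier, counted from the separated molecules, by 0.6 kcal/mol: the two values count as about the same; both barriers are in electronic energy in the gas phase.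

Two levels remain, and they differ in basis set. What does PBE0-D3(BJ)/def2-SVP give? The computed saddle point lies at a 14.7 kcal/mol barrier at PBE0-D3(BJ)/def2-SVP//B3LYP-D3(BJ)/def2-SVP in the gas phase, in electronic energy, above the separated molecules. The whole step comes to a reaction energy of -9.5 kcal/mol at PBE0-D3(BJ)/def2-SVP//B3LYP-D3(BJ)/def2-SVP in the gas phase, in electronic energy, between the separate, relaxed molecules of the two sides. Set against B3LYP-D3(BJ)/def2-SVP, PBE0-D3(BJ)/def2-SVP//B3LYP-D3(BJ)/def2-SVP lowers the barrier, counted from the separated molecules, by 4.0 kcal/mol; both barriers are in electronic energy in the gas phase.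

What, finally, of PBE0-D3(BJ)/def2-TZVP? On the same geometries it yields a 17.2 kcal/mol barrier at PBE0-D3(BJ)/def2-TZVP//B3LYP-D3(BJ)/def2-SVP in the gas phase, in electronic energy, above the separated molecules. For the whole step it has a reaction energy of -5.7 kcal/mol at PBE0-D3(BJ)/def2-TZVP//B3LYP-D3(BJ)/def2-SVP in the gas phase, in electronic energy, between the separate, relaxed molecules of the two sides. Set against B3LYP-D3(BJ)/def2-SVP, PBE0-D3(BJ)/def2-TZVP//B3LYP-D3(BJ)/def2-SVP lowers the barrier, counted from the separated molecules, by 1.5 kcal/mol; both barriers are in electronic energy in the gas phase.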